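How high is the barrier that holds this ring in its chair? Let us put the molecule on the board: `CC(C)(C)c1ccc(S(=O)(=O)[N:4]2[CH2:2][CH2:7][N:6]([C@@H:3](C(=O)N3CCCC3)c3ccccc3)[CH2:1][CH2:5]2)cc1`. No bond forms or breaks: this is a piperazine ring leaving its chair. We follow the chain C5-C1-N6-C7-C2-N4, and the bond N4-C5 closes it into the ring. Both geometries and energies are those of OrbMol v2, which is a neural network potential. Both ring nitrogens carry a substituent. N4 bears a sulfonyl group, whose sulfur holds a benzene ring with a tert-butyl group at its far end. N6 bears C3, a stereocentre holding a hydrogen, a phenyl ring and a carbonyl joined as an amide to a pyrrolidine nitrogen. The drawing leaves several things open. Where does C3 stand on N6? Into what shape does the ring fold? Does N4 flatten on the way, and does N6 follow? How far above the start does the end lie, and what does free energy add?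

We take the shapes first. In the chair, C3 on N6 is equatorial. The two minima are a chair and a twist-boat. At the top of the barrier the total of the bond angles around N4 comes to 354°; it is about 345° in the chair and about 355° in the twist-boat. The sum of the three bond angles at N6 is about 330° in the chair, 331° at the top of the barrier and about 330° in the twist-boat. The potential stands in for ωB97M-V in def2-TZVPD. Now we turn to the energies. Barriers count from the starting form, in gas-phase electronic energy, unless noted. The climb out of the chair costs a 4.3 kcal/mol barrier in electronic energy. The path started from one initial conformer. The end lies 1.5 kcal/mol above the start in electronic energy. We also write down a return barrier of 2.8 kcal/mol in electronic energy. The board then gets 5.9 kcal/mol as the free energy of activation at 298 K (Grimme's treatment of low modes). In free energy at 298 K the end lies at 2.6 kcal/mol against the start. This is the first leg of a ring inversion; the way on to the other chair was not computed.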